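Let us start with what is drawn on the board. In `CC[NH:3][OH:1]` the nitrogen N3 carries three things: an ethyl group, the hydrogen H3 and the hydroxyl oxygen O1. The other molecule, `[H]/[N:4]=N/N`, is a chain of three nitrogens, and N4 is its doubly bonded end, bearing one hydrogen, with an amino group at the opposite end.

Now we read the products. In `CC[N-:3][NH:4]N=[NH2+]` the atom N3 keeps its ethyl group and is joined to N4, so N3-N4 forms. N3 is drawn with a formal negative charge, and the terminal nitrogen of the chain with a formal positive one. The second product is water, `[OH2:1]`. For water to leave, N3-O1 breaks and N3-H3 breaks, while O1-H3 forms. We note that H3 and O1 both sit on N3 at the outset, so the water is assembled from two neighbours on a single atom. Four bonds change in the same step.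

The saddle point and the minima on both sides were optimised at B3LYP-D3(BJ)/def2-SVP, and every other level we bring in is a single point on those geometries. That leaves us with open questions. How high is the barrier at the geometry's own level? What do the other levels give for it, and how does each shift it?

Before any energy goes on the board we fix the convention: what follows is electronic energy at B3LYP-D3(BJ)/def2-SVP in the gas phase wherever nothing else is named, with each barrier counted from the separated molecules. For this step the calculation finds a 47.4 kcal/mol barrier in electronic energy above the separated molecules at B3LYP-D3(BJ)/def2-SVP in the gas phase. Across the step we have a reaction energy in electronic energy between the separate, relaxed molecules of the two sides at B3LYP-D3(BJ)/def2-SVP in the gas phase that comes to -8.3 kcal/mol.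

We turn next to the level whose name differs only by the missing correction term, where the single points yield a 51.3 kcal/mol barrier in electronic energy above the separated molecules at B3LYP/def2-SVP//B3LYP-D3(BJ)/def2-SVP in the gas phase. Set against the geometry's own level, going from B3LYP-D3(BJ)/def2-SVP to B3LYP/def2-SVP//B3LYP-D3(BJ)/def2-SVP, in electronic energy in the gas phase, raises the barrier, counted from the separated molecules, by 4.0 kcal/mol. The two sides are then separated by a reaction energy in electronic energy between the separate, relaxed molecules of the two sides at B3LYP/def2-SVP//B3LYP-D3(BJ)/def2-SVP in the gas phase that comes to -7.1 kcal/mol.

The remaining level comes out with a 61.0 kcal/mol barrier in electronic energy above the separated molecules at M06-2X/def2-TZVP//B3LYP-D3(BJ)/def2-SVP in the gas phase, alongside a reaction energy in electronic energy between the separate, relaxed molecules of the two sides at M06-2X/def2-TZVP//B3LYP-D3(BJ)/def2-SVP in the gas phase that comes to -6.7 kcal/mol. As for the shift, going from B3LYP-D3(BJ)/def2-SVP to M06-2X/def2-TZVP//B3LYP-D3(BJ)/def2-SVP, in electronic energy in the gas phase, raises the barrier, counted from the separated molecules, by 13.7 kcal/mol.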